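Bonds to make and break, read off by label from `[CH3:9][OH:6].COC[C:4](c1ccc(F)cc1)=[O:5]>>[CH2:9]=[O:6].COC[C@H:4](c1ccc(F)cc1)[OH:5]`: H9-C4 and H6-O5 form, H9-C9 and O6-H6 break. As drawn, from left to right, this step is an uncatalysed transfer of two hydrogens from an alcohol to a carbonyl group.

The alcohol is methanol, `[CH3:9][OH:6]`: C9 carries three hydrogens and O6, and O6 carries H6. Of the three hydrogens on C9, H9 is the one that moves; the other two stay on C9 through the whole step and carry no label. The carbonyl partner is the ketone `COC[C:4](=[O:5])c1ccc(F)cc1`. Its carbonyl carbon C4 has three neighbours: O5, doubly bonded, an aromatic ring, and a methylene carbon. The aromatic ring is a six-membered carbon ring with a fluorine para to the ring carbon bonded to C4. The methylene carbon bears a methoxy group, which makes a methoxymethyl arm on C4. Neither C4 nor O5 has a hydrogen in the ketone. The ring, the fluorine and the methoxy group change no bond here. Two further bonds change order: C9-O6 rises to a double bond and C4-O5 drops to a single bond. Neither of these two breaks.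

The products are formaldehyde, `[CH2:9]=[O:6]`, and the secondary alcohol `COC[C@@H:4]([OH:5])c1ccc(F)cc1`. In formaldehyde, C9 has its two unnamed hydrogens and O6 has no hydrogen. In the alcohol, C4 now bears the former H9 and a hydroxyl group, O5 with the former H6, beside the aromatic ring and the methoxymethyl arm: four different substituents, a new stereocentre, drawn as a single enantiomer.

Geometries from B3LYP-D3(BJ)/def2-SVP; on them electronic energies in the gas phase, barriers from the separated molecules. Between B3LYP-D3(BJ)/def2-SVP and ωB97M-V/def2-TZVP this step's barrier moves by +8.8 kcal/mol: from 22.9 kcal/mol to 31.7 kcal/mol. Of its class 38 steps are computed alike: for them that move has a median of +9.0 kcal/mol, and eight of ten lie between +8.6 kcal/mol and +10.0 kcal/mol: this step lies inside that span. For a next step of this class computed alike: add the class's median to the barrier at B3LYP-D3(BJ)/def2-SVP and allow for 1.0 kcal/mol: so near the sum came to the barrier at ωB97M-V/def2-TZVP in eight of ten or more of these steps. This step's own sum, 31.9 kcal/mol, misses its barrier at ωB97M-V/def2-TZVP by 0.2 kcal/mol: within the allowance.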